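The forecaster could see the structures, the bonds that change, the level and the medium, and it could see no number from the calculation. The step as drawn is `C[C:1]1=[CH:3]C[CH:8]=[CH:9]1.CN(C)C(=O)[C:2]#[CH:5]>>CN(C)C(=O)[C:2]1=[CH:5][C@@H:3]2C[C@H:8]1[CH:9]=[C:1]2C`. As drawn, from left to right, this step is a Diels-Alder reaction with an alkyne as the dienophile. Turning an acyl group about its bond to the alkyne carbon can give more than one saddle point, and only one of them is given here, so its barrier is not shown to be the lowest; a check of eight reactions of amide, aldehyde, trifluoromethyl ketone and diester alkynes (b3lyp-d3bj with def2-svp, up to five starts each) found two to four, the two lowest about the same in height on six, close on two. Partner A is `C[C:1]1=[CH:3]C[CH:8]=[CH:9]1`, which bears C1, C3, C8 and C9, and partner B is `[CH:5]#[C:2]C(=O)N(C)C`, which bears C2 and C5.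

Two new bonds must appear, C3-C5 and C8-C2. Partner A is a five-membered ring, and C3 and C8 are the ends of its diene, on either side of the methylene carbon. C1 carries the methyl group and sits next to C3. In partner B, C2 carries the dimethylamide group and C5 carries a hydrogen. In the drawing, C3-C1 and C9-C8 drop to single bonds, C1-C9 rises to a double bond, and C5-C2 goes from a triple to a double bond.

What could be said of the barrier from this alone? The forecaster reasoned that a diene locked in its ring should be a fast one. It reasoned that the amide should pull electron density out of the triple bond and that the methyl group on C1 should push density into the diene. The forecaster argued that an alkyne should be somewhat less reactive than an alkene and that a tertiary amide should activate less than an ester or a ketone. From this balance the forecaster guessed one figure for the barrier.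

And the two new bonds? The forecaster reasoned that C5 should be the more electrophilic carbon of the alkyne, with the amide on C2. It reasoned that C3 should be the more nucleophilic end of the diene, with the methyl-bearing C1 beside it. The forecaster expected C3-C5 to bond first and more tightly, and it guessed one length for each bond, with C3-C5 the shorter. The forecaster judged that the transition state should stand in the central region between reactants and product.

What has to be known now is where the atoms stand at the saddle point. The calculated geometry has C3-C5 measuring 2.06 Å at the transition state. The forecast of 2.18 Å for C3-C5 turned out 0.12 Å too long, which counts as a hit. The other new bond needs its own look, and the same geometry has C8-C2 measuring 2.45 Å. The forecast of 2.34 Å for C8-C2 turned out 0.11 Å too short, which counts as a hit. For scale, the product has C3-C5 measuring 1.54 Å at the product end of the path and C8-C2 measuring 1.55 Å.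

How much bond is present at those distances? For that question, the bond orders are of Wiberg's kind, in the IAO basis and the charges are IAO charges, at B3LYP-D3(BJ)/def2-SVP. The two new bonds show a C3-C5 bond order of 0.42 at the transition state and a C8-C2 bond order of 0.23. Within partner A stand a C1-C9 bond order of 1.34, a C3-C1 bond order of 1.38 and a C9-C8 bond order of 1.53. Partner B has a C5-C2 bond order of 2.41. How far is that along the way to the product? C3-C5 has made 42% of its change in bond order, and C8-C2 has made 24% of its change in bond order. On average the two forming bonds stand at 33% of their change in bond order. The blind forecast that the transition state would be central does not hold: the saddle point is early.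

Does the path pause anywhere on the way? The path has a single stage. In what order do the new bonds come? Along the path C8-C2 lags behind C3-C5. How much charge has crossed between the partners at the saddle point? Partner A has given up 0.15 e of charge at the transition state, and partner B has taken up 0.15 e of charge at the transition state.

Energies come next, and the level is ωB97M-V/def2-TZVP//B3LYP-D3(BJ)/def2-SVP in the gas phase, the energies are given in electronic energy and a barrier is counted from the separated molecules, unless something else is named. What separates the two ends of the path? The calculation gives a -37.6 kcal/mol reaction energy between the separate, relaxed molecules of the two sides, in electronic energy at ωB97M-V/def2-TZVP//B3LYP-D3(BJ)/def2-SVP in the gas phase. Which frontier orbitals face each other across the narrower gap? The gap from the HOMO of partner B to the LUMO of partner A at B3LYP-D3(BJ)/def2-SVP, 6.4 eV, is larger than the gap from the HOMO of partner A to the LUMO of partner B at B3LYP-D3(BJ)/def2-SVP, 5.0 eV. What must be paid to bend the partners into their saddle-point shapes, and what do they return to each other? The 15.8 kcal/mol of electronic energy to distort partner A, the 10.1 kcal/mol of electronic energy to distort partner B and the electronic interaction energy of -15.4 kcal/mol between them add up to the barrier of 10.5 kcal/mol in electronic energy above the separated molecules at B3LYP-D3(BJ)/def2-SVP in the gas phase.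

What height does the step reach at the level named for these energies? The answer is a barrier that comes to 16.1 kcal/mol above the separated molecules, in electronic energy at ωB97M-V/def2-TZVP//B3LYP-D3(BJ)/def2-SVP in the gas phase. The blind forecast of 18.0 kcal/mol for the barrier in electronic energy above the separated molecules at ωB97M-V/def2-TZVP//B3LYP-D3(BJ)/def2-SVP in the gas phase turned out 1.9 kcal/mol too high, which counts as a hit.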